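The forecaster thought at once of a ring closure of six electrons on seeing the open chain. We have `CO/[CH:8]=[CH:4]\[CH:9]=[CH:7]/[CH:2]=[CH2:6]` on the left of the board and `CO[C@H:8]1[CH2:6][CH:2]=[CH:7][CH:9]=[CH:4]1` on the right. Let us read what the drawings give us. The chain runs from C6 through C2, C7, C9 and C4 to C8, and C8 carries the methoxy group. The two ends are C6 and C8. C6-C8 forms, and that closes a ring of six carbons. Nothing breaks. C6-C2 drops to a single bond, C7-C9 drops to a single bond, C4-C8 drops to a single bond. C2-C7 rises to a double bond, and C9-C4 rises to a double bond. So two double bonds of the chain move over by one position, and the remaining π bond becomes the new σ bond.

Now the forecast. The forecaster pictured a cyclic transition state with the electrons spread around the whole loop. It reasoned that the new bond would there stand roughly midway between a nonbonded contact and a single bond. For the barrier, the forecaster reasoned from the unsubstituted triene as its reference point. It thought that the methoxy group on the terminus should ease the closure somewhat. The forecaster assumed that the reactant minimum would be an extended chain, so that the cost of curling it up should count toward the barrier. It expected that freezing a flexible chain into one cyclic arrangement would add some free energy back. On the position along the path, the forecaster concluded that the transition state would sit in the middle.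

We turn to the calculation, and we begin with the geometry of the new bond. At the saddle point the calculation gives C6-C8 measuring 2.25 Å at the transition state, and beyond it C6-C8 measuring 1.54 Å at the product end of the path. A word on our terms: by bond order is meant the Wiberg bond order in the IAO basis, by charge the IAO charge, at B3LYP-D3(BJ)/def2-SVP. For the ring bonds the calculation gives a C6-C8 bond order of 0.41 at the transition state, a C6-C2 bond order of 1.46 and a C2-C7 bond order of 1.45. Going on around the loop we find a C7-C9 bond order of 1.38, a C9-C4 bond order of 1.48 and a C4-C8 bond order of 1.34. As for the progress of the new bond, C6-C8 stands at 41% of its change in bond order. On the shape of the route, the path has a single stage.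

What do the two ends carry? For C6 the calculation gives a charge of -0.28 e on C6 at the reactant end of the path and then a charge of -0.32 e on C6 at the transition state. For C8, the carbon with the methoxy group, it gives a charge of 0.07 e on C8 at the reactant end of the path and a charge of 0.08 e on C8 at the transition state.

Now we need energies, and we fix the convention: what follows is free energy (low modes after Grimme, 1 atm) at ωB97M-V/def2-TZVP on geometries from B3LYP-D3(BJ)/def2-SVP in the gas phase wherever nothing else is named, with each barrier counted from the minimum at the reactant end of the path. The calculation gives a barrier of 26.7 kcal/mol in free energy (low modes after Grimme, 1 atm) above the minimum at the reactant end of the path at ωB97M-V/def2-TZVP//B3LYP-D3(BJ)/def2-SVP in the gas phase. For the whole step it gives a reaction energy of -21.1 kcal/mol in free energy (low modes after Grimme, 1 atm) between the minima at the two ends of the path at ωB97M-V/def2-TZVP//B3LYP-D3(BJ)/def2-SVP in the gas phase.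

We go through the guesses one by one. On the length of the new bond: the blind forecast of 2.20 Å for C6-C8 at the transition state came out 0.05 Å too short, which counts as a hit. On where the saddle point sits: the blind forecast that the transition state would be central holds: this is a central transition state. On the height of the climb: the blind forecast of 28.0 kcal/mol for the barrier in free energy (low modes after Grimme, 1 atm) above the minimum at the reactant end of the path at ωB97M-V/def2-TZVP//B3LYP-D3(BJ)/def2-SVP in the gas phase came out 1.3 kcal/mol too high, which counts as a hit.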